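Start with the groups on the reacting atoms, which you can read straight off the drawing: `C/[N+:4]([CH2-:6])=[CH:7]\[C:2](C)=O.CN(C)C(=O)[C:3]#[CH:1]>>CN(C)C(=O)[C:3]1=[CH:1][CH2:6][N:4](C)[C@@H:7]1[C:2](C)=O`. Take the left partner, `[CH2-:6]/[N+:4](C)=[CH:7]/[C:2](C)=O`. N4 carries a methyl group and stands between two carbons, and as drawn it bears the formal positive charge. C6 is a methylene end with the formal negative charge. C7 has one hydrogen and a double bond to N4, and next to it sits C2, the carbonyl carbon of an acetyl group. Now the right partner, `[CH:1]#[C:3]C(=O)N(C)C`. C3 and C1 are joined by a triple bond. C1 carries only a hydrogen, while C3 carries the dimethylamide group, so you have two different ends to deal with.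

As drawn, from left to right, this step is a 1,3-dipolar cycloaddition of an azomethine ylide to an alkyne.

Compare the two sides of the arrow and you see two bonds form: C7-C3 and C6-C1. C7, with its acetyl group, joins C3, with its dimethylamide group, and the methylene end C6 joins C1, the carbon with the hydrogen. The product is `C[C:2](=O)[C@@H:7]1[C:3](C(=O)N(C)C)=[CH:1][CH2:6][N:4]1C`, and it holds a five-membered ring. In that ring C3-C1 is drawn as a double bond, N4-C7 has dropped from a double to a single bond, and N4 keeps its methyl group.

Now we walk along the path, from the reactant end to the product end, and two conventions come along. What follows is electronic energy at B3LYP-D3(BJ)/def2-SVP in the gas phase wherever nothing else is named, with each barrier counted from the complex of the two partners. The charges are IAO charges and the bond orders are of Wiberg's kind, in the IAO basis.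

Where does the transition state lie? The transition state comes at 23% of the stretch of the path in which the bonds change. Keep your eye on C7-C3 and C6-C1 at that point. 23% into the stretch of the path in which the bonds change, the electronic energy at B3LYP-D3(BJ)/def2-SVP in the gas phase stands at 4.1 kcal/mol above the complex of the two partners; C7-C3 is 2.63 Å long (bond order 0.14), C6-C1 is 2.27 Å long (0.29).

How high is the climb? The calculation has a barrier in electronic energy above the complex of the two partners at B3LYP-D3(BJ)/def2-SVP in the gas phase that comes to 4.1 kcal/mol. Beside it stands a barrier in electronic energy above the complex of the two partners at ωB97M-V/def2-TZVP//B3LYP-D3(BJ)/def2-SVP in the gas phase that comes to 6.1 kcal/mol.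

How far have the two forming bonds come at this saddle point? The two forming bonds have made 20% of their change in bond order at the transition state, on average: by that measure (under 40% early, over 60% late) it is early; where it lies on the way, in per cent of the stretch, is another measure. The path has a single stage.

And do C7-C3 and C6-C1 change together or one after the other? Along the path C7-C3 lags behind C6-C1. In the calculation, C6-C1 reaches half of its change at 36% of the stretch of the path in which the bonds change, and C7-C3 reaches half of its change at 64% of that stretch.

Now look again at C7, C3, C6 and C1. 97% into the stretch of the path in which the bonds change, the electronic energy at B3LYP-D3(BJ)/def2-SVP in the gas phase stands at 45.6 kcal/mol below the complex of the two partners; C7-C3 is 1.61 Å long (bond order 0.90), C6-C1 is 1.54 Å long (0.99). At 97% of that stretch the path is not yet at its end: the energy there lies 13.6 kcal/mol above the minimum at the product end of the path. The step carries a reaction energy in electronic energy between the minima at the two ends of the path at B3LYP-D3(BJ)/def2-SVP in the gas phase that comes to -59.2 kcal/mol.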